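`C[Si](C)(C)[C:9](C)=[N+:4]=[N-:1].Cl[C:7]#[CH:8]`

What has to be made and what has to be broken among C9, N4, N1, C7 and C8? Read it off the reaction: `C[Si](C)(C)[C:9](C)=[N+:4]=[N-:1].Cl[C:7]#[CH:8]>>C[Si](C)(C)[C@:9]1(C)[N:4]=[N:1][CH:8]=[C:7]1Cl`. As drawn, from left to right, this step is a 1,3-dipolar cycloaddition of a diazo compound to an alkyne.

On the left you have two molecules. One is the diazo compound `C[C:9](=[N+:4]=[N-:1])[Si](C)(C)C`, a chain running from C9 through N4 to N1, with a formal plus charge on N4 and a formal minus charge on N1. C9 carries a methyl group and a trimethylsilyl group. The other is chloroethyne, `[CH:8]#[C:7]Cl`, with chlorine on C7 and hydrogen on C8. What do you find on the right? One molecule, `C[C@@:9]1([Si](C)(C)C)[N:4]=[N:1][CH:8]=[C:7]1Cl`, built on a ring of five atoms: C9, N4, N1, C8 and C7. Which bonds are new? Two: C9-C7 joins the silicon-bearing carbon to the chlorine-bearing carbon, and N1-C8 joins the end nitrogen to the hydrogen-bearing carbon. And which are gone? As drawn, no pair of bonded atoms comes apart. C9-N4 drops to a single bond, and C7-C8, triple on the left, becomes a double bond. What has happened to the formal charges? N4 and N1 carry none on the right. C9 is now a stereocentre, and the product is drawn with one configuration there.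

The class is one in which two molecules become one; the level is B3LYP-D3(BJ)/def2-SVP in the gas phase, for geometries and harmonic frequencies too; the two reaction energies told here are taken between the separate, relaxed molecules of the two sides, as the product side's energy less the reactant side's; free energies are for ideal gases at 298.15 K, each species at 1 atm. This step has an electronic reaction energy of -64.4 kcal/mol; in free energy it stands at -46.3 kcal/mol: a correction of +18.1 kcal/mol. By itself the entropy term is +15.1 kcal/mol: of two molecules' translation and rotation only one molecule's is left in the product; beside the entropy term stands +3.0 kcal/mol of zero-point energy and thermal enthalpy. Taking every class together, over 22,021 computed steps in which two molecules become one, none larger than 28 non-hydrogen atoms, around a median of +18.1 kcal/mol, four in five of the corrections lie from +16.1 kcal/mol to +19.7 kcal/mol; without a class to go by, the estimate is the electronic reaction energy plus 18.1 kcal/mol, give or take 2.0 kcal/mol. That margin comes from the classes counted, most of them cycloadditions, and does not hold for every class: many steps that join two molecules add only about 15 kcal/mol. In this one class 479 steps are counted: median correction +17.6 kcal/mol, four fifths of them between +15.8 kcal/mol and +19.3 kcal/mol; this step lies inside that range. On a further step of the class the estimate of the reaction energy in free energy is its electronic reaction energy plus 17.6 kcal/mol, give or take 1.8 kcal/mol, as far as that range reaches from the median; a margin here is on the correction alone, not on the reaction energy's own accuracy. On this step the rule by the count of molecules gives -46.3 kcal/mol, which is the computed value to the tenth. The class's rule on this step: -64.4 kcal/mol plus 17.6 kcal/mol gives -46.8 kcal/mol, 0.5 kcal/mol from the computed -46.3 kcal/mol, inside the class's margin of 1.8 kcal/mol; of the two the rule by the count of molecules lands nearer.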